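`CO[C:3]1=[N:5][C@H:1](C2OCCO2)[CH2:7]1`

A: Both molecules are four-membered rings of C1, N5, C3 and C7, with a double bond between C3 and N5 and a methoxy group on C3.

B: And what differs between them?

A: Only the group on C1. One member carries a dioxolane ring there, joined through the carbon between its two oxygens, the other an acetoxymethyl group. For the first member the reaction is `CO[C:3]1=[N:5][C@H:1](C2OCCO2)[CH2:7]1>>CO[C:3](/[N:5]=[CH:1]/C1OCCO1)=[CH2:7]`.

B: Is C1 one of the reacting atoms?

A: Yes. C7-C1 breaks and the ring opens, C7-C3 rises to a double bond, N5-C1 rises to a double bond and C3-N5 drops to a single bond. The change therefore sits directly on an atom that loses a bond.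

B: What would one expect from the structures alone?

A: The forecaster reasoned that C1 would turn electron-poor as it becomes an imine carbon. A group pulling electrons away from C1 should raise the barrier. The forecaster judged the dioxolane ring to pull harder because two oxygens sit on the carbon attached to C1. The forecaster mistakenly placed the ester oxygen of the acetoxymethyl group one bond further away, though it too sits on the carbon attached to C1, and expected it to pull less. The forecaster concluded that the acetoxymethyl member would have the lower barrier, and it guessed a figure for the gap. Now the barriers: the level is ωB97M-V/def2-TZVP//B3LYP-D3(BJ)/def2-SVP in the gas phase and the energies are given in electronic energy, unless something else is named; a barrier is counted from the reactant at its lowest located minimum. The blind forecast that the acetoxymethyl member would have the lower barrier holds: the barrier in electronic energy above the reactant at its lowest located minimum at ωB97M-V/def2-TZVP//B3LYP-D3(BJ)/def2-SVP in the gas phase for the 1,3-dioxolan-2-yl member, 41.4 kcal/mol, is higher than that for the acetoxymethyl member, 39.3 kcal/mol.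

B: And the gap from one member to the other?

A: The barrier in electronic energy above the reactant at its lowest located minimum at ωB97M-V/def2-TZVP//B3LYP-D3(BJ)/def2-SVP in the gas phase of the acetoxymethyl member lies 2.1 kcal/mol below that of the 1,3-dioxolan-2-yl member. As to its size, the blind forecast of 1.5 kcal/mol for the gap by which the acetoxymethyl member would lie below the other, both barriers taken in electronic energy above the reactant at its lowest located minimum at ωB97M-V/def2-TZVP//B3LYP-D3(BJ)/def2-SVP in the gas phase, came out 0.6 kcal/mol too small, which counts as a hit.

B: Now the transition states. C1 carries the change. How far has C7-C1 come in each?

A: By bond order is meant the Wiberg bond order in the IAO basis, at B3LYP-D3(BJ)/def2-SVP. The share of its change in bond order that C7-C1 has made at the transition state of the 1,3-dioxolan-2-yl member, 47%, and that at the transition state of the acetoxymethyl member, 48%, are about the same.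

B: Where does each saddle point stand on its path?

A: The transition state is central in both members.

B: And where does the step end?

A: The reaction energy in electronic energy between the separate, relaxed molecules of the two sides at ωB97M-V/def2-TZVP//B3LYP-D3(BJ)/def2-SVP in the gas phase for the 1,3-dioxolan-2-yl member, 9.1 kcal/mol, is higher than that for the acetoxymethyl member, 5.8 kcal/mol.

B: What does the level used for the geometries give for the two barriers?

A: The barrier in electronic energy above the reactant at its lowest located minimum at B3LYP-D3(BJ)/def2-SVP in the gas phase for the 1,3-dioxolan-2-yl member, 38.1 kcal/mol, is higher than that for the acetoxymethyl member, 35.7 kcal/mol.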